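`CC(=O)/[CH:1]=[N+:2](/C)[O-:5].CC(=O)OC[C:6]#[C:8]C>>CC(=O)OC[C:6]1=[C:8](C)[O:5][N:2](C)[C@H:1]1C(C)=O`

`CC(=O)/[CH:1]=[N+:2](/C)[O-:5].C[C:8]#[C:6]CC#N>>CC(=O)[C@@H:1]1[N:2](C)[O:5][C:8](C)=[C:6]1CC#N`

The two reactions shown share their class: either one, taken from left to right as drawn, is a 1,3-dipolar cycloaddition of a nitrone to an alkyne.

The single change between the two structures is the group on C6: an acetoxymethyl group in the acetoxymethyl member, a cyanomethyl group in the cyanomethyl member. In both members the left-hand side holds two molecules. One is the same nitrone in each, with C1 double-bonded to N2, an acetyl group and a hydrogen on C1, and a methyl group and O5 on N2; N2 bears a formal positive charge and O5 a formal negative one. The other is an alkyne with a triple bond between C6 and C8, a methyl group on C8 and the changed group on C6. The right-hand side holds one molecule, with a ring of five atoms: C1, N2, O5, C8 and C6. Two bonds form, C1-C6 and O5-C8, and none breaks. C1-N2 drops to a single bond, C6-C8 is a double bond on the right-hand side where the left-hand side has a triple bond, and the formal charges on N2 and O5 are gone. The changed group is bonded to C6 on both sides, so it stands on an atom whose bonds change; on the right-hand side that atom is a ring carbon. In either member the group is joined to C6 through a methylene carbon, and the two members differ from the atom beyond it: the ester oxygen in the acetoxymethyl member, the carbon of the cyano group in the cyanomethyl member.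

Which member has the lower, that is the more negative, reaction energy is said only for differences above 1.0 kcal/mol; only the kind of energy changes; level and medium stay B3LYP-D3(BJ)/def2-SVP and the gas phase; the four numbers rest on the structures optimised at B3LYP-D3(BJ)/def2-SVP, on which the harmonic frequencies are computed at the same level; right-hand side less left-hand side, taken between the separate, relaxed molecules of the two sides: that is either member's reaction energy; the conditions behind a free energy are an ideal gas at 1 atm for each molecule, and 298.15 K; two molecules end as one in both reactions: translation and rotation are given up for vibration, a loss of entropy that the free energy counts and the electronic energy does not.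

In electronic energy the acetoxymethyl member shows a reaction energy of -52.4 kcal/mol, the cyanomethyl member one of -50.3 kcal/mol; the difference comes to 2.1 kcal/mol, and the lower value belongs to the acetoxymethyl member.

In free energy the reaction energy of the acetoxymethyl member is -34.4 kcal/mol and that of the cyanomethyl member -33.3 kcal/mol: a difference of 1.1 kcal/mol, and the acetoxymethyl member lies lower.

Run the cyanomethyl member's reaction forwards and the acetoxymethyl member's backwards, on paper: the energy of that exchange is the cyanomethyl member's reaction energy less the acetoxymethyl member's.

Between electronic energy and free energy the shifts in reaction energy are +18.0 kcal/mol for the acetoxymethyl member, +17.0 kcal/mol for the cyanomethyl member; the difference between the two changes by 1.0 kcal/mol, from +2.1 kcal/mol to +1.1 kcal/mol.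

In this class, where 480 pairs of 459 reactions are counted, this change of the kind of energy shifts a reaction energy by 16.8 kcal/mol and the difference within a pair by 0.5 kcal/mol, median sizes; in eight pairs out of ten the difference changes by at most 1.1 kcal/mol; ranking is possible in electronic energy for 313 pairs: in free energy the ranking comes out the same in 283, opposite in none, too close to call in 30; this pair is one of the pairs counted for the class.

For one more pair from the class, estimate the difference in free energy by the one in electronic energy; eight times out of ten the two lie within 1.1 kcal/mol; the lower member stays the lower in 283 of 313 pairs that can be ranked; single reaction energies are shifted at least twice as much, 16.8 kcal/mol against 0.5 kcal/mol in the median; the counts compare one setting with the other and give no verdict on the harmonic treatment.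

This pair's own difference changes by 1.0 kcal/mol between the two settings, within the rule's 1.1 kcal/mol; and the acetoxymethyl member keeps the lower reaction energy from electronic energy to free energy.

How often such an estimate holds was counted on some computed cases of the class; for further cases it may hold less often.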